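`O=[C:5]1[CH2:2][CH2:8][N:3]1c1ccc(C(F)(F)F)cc1`

The nitrogen N3 carries a benzene ring with a trifluoromethyl group para to it, the neighbouring carbon C5 carries the carbonyl oxygen, and C2 and C8 are plain methylene carbons with two hydrogens each and no substituent: `O=[C:5]1[CH2:2][CH2:8][N:3]1c1ccc(C(F)(F)F)cc1>>O=[C:5]=[N:3]c1ccc(C(F)(F)F)cc1.[CH2:2]=[CH2:8]`. As drawn, from left to right, this step is a [2+2] cycloreversion of a beta-lactam to an alkene and an isocyanate. The left side is one molecule, a lactam whose four-membered ring holds one nitrogen and three carbons. The right side is two molecules. One is ethene, built from C2 and C8 with their four hydrogens. The other is the aryl isocyanate, a run of the oxygen, C5 and N3 in that order, with the benzene ring on N3. Two bonds of the ring break: C2-C5, which joins a methylene carbon to the carbonyl carbon, and C8-N3, which joins the other methylene carbon to the nitrogen. These two bonds lie opposite each other in the ring. No pair of atoms that was apart in the starting material becomes bonded on the product side. The new double bonds sit on the two ring bonds that remain: C2-C8 rises to a double bond, and N3-C5, the amide bond of the lactam, rises to a double bond. C5 ends with two double bonds, one to the oxygen and one to N3, and has two neighbours in place of three. N3 also ends with two neighbours, C5 and a carbon of the benzene ring. C2 and C8 each end with two hydrogens and one carbon partner. A reaction energy is the difference between the separate, relaxed molecules of the two sides; electronic energies in the gas phase are used throughout; one set of geometries, optimised at B3LYP-D3(BJ)/def2-SVP, serves both levels. This step's reaction energy is 21.7 kcal/mol at B3LYP-D3(BJ)/def2-SVP and 15.1 kcal/mol at B3LYP-D3(BJ)/def2-TZVP: the reaction energy shifts by -6.6 kcal/mol. Over 46 counted steps of this class, shifts run from -7.4 kcal/mol to -6.4 kcal/mol in eight cases of ten, with a median of -6.6 kcal/mol; this step is among those counted and lies inside that span. As to a further step of the class, its reaction energy at B3LYP-D3(BJ)/def2-SVP less 6.6 kcal/mol stands for the one at B3LYP-D3(BJ)/def2-TZVP; 0.8 kcal/mol is the margin, as far as that span reaches from the median; such a margin covers the move from one level to the other and says nothing of the error left at the second. Worked on this step, 21.7 kcal/mol less 6.6 kcal/mol makes 15.1 kcal/mol: the value at B3LYP-D3(BJ)/def2-TZVP, to the tenth.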